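The 2-chlorophenyl member: `C[C@@:3]1([CH:4]=O)[CH:6]=[CH:1][CH:9]=[C:8]1c1ccccc1Cl>>C[C:3]1=[CH:6][CH:1]=[CH:9][C@:8]1(c1ccccc1Cl)[CH:4]=O`

The cyclopentyl member: `C[C@@:3]1([CH:4]=O)[CH:6]=[CH:1][CH:9]=[C:8]1C1CCCC1>>C[C:3]1=[CH:6][CH:1]=[CH:9][C@:8]1(C1CCCC1)[CH:4]=O`

The pair shown is made of two reactions of a single class: from left to right as drawn, a [1,5]-sigmatropic shift of an acyl group around a cyclopentadiene ring each time.

The single change between the two structures is the group on C8: a 2-chlorophenyl ring in the 2-chlorophenyl member, a cyclopentyl ring in the cyclopentyl member. On the left-hand side of each reaction stands a five-membered carbon ring with two ring double bonds and one saturated ring carbon. That saturated carbon is C3, which bears a methyl group and the formyl group, whose carbon is C4. On the right-hand side the ring is again five-membered, and its saturated ring carbon is C8, which bears the formyl group. In both members, C4-C8 is the new bond and C4-C3 is lost. C3-C6 rises to a double bond and C9-C1 rises to a double bond; C8-C9 drops to a single bond and C1-C6 drops to a single bond. The changed group stands on C8 on both sides, directly on an atom whose bonds change. On the left-hand side C8 is a doubly bonded ring carbon next to C3. On the right-hand side C8 holds the new bond to C4, so the changed group and the formyl group share one ring carbon. In the 2-chlorophenyl member the chlorine stands on the ring carbon next to the one bonded to C8.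

At neither level is a structure relaxed again: reactants and products stand as optimised at B3LYP-D3(BJ)/def2-SVP; the reaction energies compared are electronic ones, for the gas phase; both reaction energies are defined alike: the difference between the reactant and the product, each at its lowest located minimum, with the left-hand side subtracted; lower means more negative or less positive, and a lower member is named only where the two differ by more than 1.0 kcal/mol.

The 2-chlorophenyl member's reaction energy at B3LYP-D3(BJ)/def2-SVP amounts to 4.2 kcal/mol, the cyclopentyl member's to -0.9 kcal/mol: the cyclopentyl member is lower in reaction energy by 5.1 kcal/mol.

The 2-chlorophenyl member has a reaction energy of 3.1 kcal/mol at ωB97M-V/def2-TZVP, the cyclopentyl member one of -1.0 kcal/mol, so that the cyclopentyl member lies 4.1 kcal/mol lower.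

The difference, the cyclopentyl member's reaction energy less the 2-chlorophenyl member's, is what a formal exchange would cost or give: the cyclopentyl member's reaction forwards together with the 2-chlorophenyl member's backwards.

On going from B3LYP-D3(BJ)/def2-SVP to ωB97M-V/def2-TZVP the reaction energy of the 2-chlorophenyl member shifts by -1.1 kcal/mol, the one of the cyclopentyl member by -0.1 kcal/mol; that takes the difference from -5.1 kcal/mol to -4.1 kcal/mol: a change of 1.0 kcal/mol.

For this class the count runs over 155 pairs, which draw on 129 reactions: this change of level shifts a reaction energy by 0.6 kcal/mol and the difference within a pair by 0.3 kcal/mol, median sizes; in eight pairs out of ten the difference changes by at most 0.7 kcal/mol; of 78 pairs with a lower member at B3LYP-D3(BJ)/def2-SVP, that member is still the lower at ωB97M-V/def2-TZVP in 60, the other one in none, and the call is too close in 18; this pair is part of that count.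

On a further pair from this class, take the difference as it stands at B3LYP-D3(BJ)/def2-SVP and use that value at ωB97M-V/def2-TZVP: eight pairs out of ten stay within 0.7 kcal/mol; the ranking is kept in 60 of 78 ranked pairs; one reaction energy alone shifts by 0.6 kcal/mol in the median, at least double the 0.3 kcal/mol of a difference; the counts compare one setting with the other and give no verdict on either level.

For this pair the rule is off by 1.0 kcal/mol, a miss outside the 0.7 kcal/mol that covers eight pairs in ten; the cyclopentyl member stays the lower member, at B3LYP-D3(BJ)/def2-SVP and at ωB97M-V/def2-TZVP.

How often such an estimate holds was counted on some computed cases of the class; for further cases it may hold less often.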